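In `C[C:6](=[CH2:5])[C:4](F)=[CH2:8].Fc1ccc(C[CH:9]=[O:7])cc1>>C[C:6]1=[C:4](F)[CH2:8][O:7][C@H:9](Cc2ccc(F)cc2)[CH2:5]1`, a methyl group sits on C6 and a fluorine on C4, and C5 and C8 are the methylene ends beside them. The aldehyde carbon C9 carries a benzyl group whose ring bears another fluorine. As drawn, from left to right, this step is a hetero-Diels-Alder reaction of a diene with a heterodienophile. As drawn, C5-C9 and C8-O7 form and close a six-membered ring. C6-C4 rises to a double bond, while C9-O7, C5-C6 and C4-C8 each drop to a single bond.

The forecaster reasoned that the fluorine on C4 would slightly blunt the nucleophilicity of the diene. It judged the aldehyde to be unactivated, and it expected no strong polarization to lower the barrier. The forecaster expected a downhill reaction since two sigma bonds would form at the cost of a carbon-carbon pi bond and a carbon-oxygen pi bond. It reasoned that the strong pi bond of the aldehyde would hold the gain back and that the double bond left between C6 and C4 would help.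

Unless something else is named, barriers are counted from the separated molecules and given in electronic energy, in the gas phase, at ωB97M-V/def2-TZVP//B3LYP-D3(BJ)/def2-SVP. The calculation gives a barrier of 27.2 kcal/mol in electronic energy above the separated molecules at ωB97M-V/def2-TZVP//B3LYP-D3(BJ)/def2-SVP in the gas phase. The blind forecast of 30.0 kcal/mol for the barrier in electronic energy above the separated molecules at ωB97M-V/def2-TZVP//B3LYP-D3(BJ)/def2-SVP in the gas phase turned out 2.8 kcal/mol too high.

Zero-point energy comes next, and the same saddle point has a barrier of 28.7 kcal/mol in electronic energy with zero-point energy above the separated molecules at ωB97M-V/def2-TZVP//B3LYP-D3(BJ)/def2-SVP in the gas phase. The enthalpy counterpart is a barrier of 28.1 kcal/mol in enthalpy above the separated molecules at ωB97M-V/def2-TZVP//B3LYP-D3(BJ)/def2-SVP in the gas phase.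

The activation quantity that enters a rate constant is the difference between the saddle point and the starting molecules once thermal and entropy terms are counted. Free energy brings a barrier of 42.1 kcal/mol in free energy (harmonic, 1 atm) above the separated molecules at ωB97M-V/def2-TZVP//B3LYP-D3(BJ)/def2-SVP in the gas phase. A separate treatment of the low modes leads to a barrier of 42.8 kcal/mol in free energy (low modes after Grimme, 1 atm) above the separated molecules at ωB97M-V/def2-TZVP//B3LYP-D3(BJ)/def2-SVP in the gas phase. A different standard state yields a barrier of 40.2 kcal/mol in free energy (harmonic, 1 M) above the separated molecules at ωB97M-V/def2-TZVP//B3LYP-D3(BJ)/def2-SVP in the gas phase. The low-mode treatment at that standard state arrives at a barrier of 40.9 kcal/mol in free energy (low modes after Grimme, 1 M) above the separated molecules at ωB97M-V/def2-TZVP//B3LYP-D3(BJ)/def2-SVP in the gas phase.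

The barrier also depends on the functional and basis set. Level after level on the same structures (the saddle point and the minima on both sides, from B3LYP-D3(BJ)/def2-SVP), the barrier in electronic energy above the separated molecules in the gas phase reads 20.9 kcal/mol at B3LYP-D3(BJ)/def2-SVP, 26.3 kcal/mol at M06-2X/6-311+G(d,p), 22.0 kcal/mol at PBE0-D3(BJ)/def2-TZVP, 26.2 kcal/mol at ωB97X-D/6-311+G(d,p) and 27.2 kcal/mol at ωB97M-V/def2-TZVP.

Two solvents remain. Going from the gas phase to the SMD (solvation model based on density) continuum model of toluene at B3LYP-D3(BJ)/def2-SVP, in electronic energy, moves the barrier, counted from the separated molecules, by 0.4 kcal/mol: the two values count as about the same. Going from the gas phase to the SMD (solvation model based on density) continuum model of acetonitrile at B3LYP-D3(BJ)/def2-SVP, in electronic energy, moves the barrier, counted from the separated molecules, by 0.3 kcal/mol: the two values count as about the same.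

The path closes with a reaction energy that comes to -23.1 kcal/mol in electronic energy between the minima at the two ends of the path at ωB97M-V/def2-TZVP//B3LYP-D3(BJ)/def2-SVP in the gas phase. The separated molecules show a reaction energy that comes to -27.8 kcal/mol in electronic energy between the separate, relaxed molecules of the two sides at ωB97M-V/def2-TZVP//B3LYP-D3(BJ)/def2-SVP in the gas phase. The blind forecast of -18.0 kcal/mol for the reaction energy in electronic energy between the separate, relaxed molecules of the two sides at ωB97M-V/def2-TZVP//B3LYP-D3(BJ)/def2-SVP in the gas phase turned out 9.8 kcal/mol too high.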